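Bonds to make and break, read from the drawing: `CC[C:5]#[N+:9][CH-:7]/[C:4](C)=[N:8]/c1ccc(Br)cc1>>CC[c:5]1[n:9][cH:7][c:4](C)[n:8]1-c1ccc(Br)cc1`. The step drawn here, read from left to right, is a ring closure of a C-imidoyl nitrile ylide to an imidazole. C5-N8 forms, and that new bond closes the ring. The atoms of the open chain all keep their neighbours, and the drawing cuts no bond outright. The remaining change lies along the chain. C5-N9 is drawn triple on the left and appears as a ring bond on the right. C7-C4 rises to a double bond in the drawn ring, and C4-N8 drops to a single bond.

Now the groups on the reacting atoms. C5 carries the ethyl group, C4 the methyl group, C7 one hydrogen, and N8 the para-bromophenyl group. The formal plus sits on N9 and the formal minus on C7; the product has no formal charges. The chain runs C5, N9, C7, C4, N8, so its two ends are the atoms that have to meet. The ring of the product has five atoms.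

Open questions for later me: how close are C5 and N8 at the top of the path? How far has the new bond come there, and what has happened to the chain bonds? Does the charge move on either end of the new bond? How high is the barrier, and where does the step end?

Distance first. The optimised structure has a C5-N8 distance of 2.65 Å at the transition state, set against a C5-N8 distance of 1.39 Å at the product end of the path. For the bonding itself, bond orders are Wiberg bond orders in the IAO basis and charges are IAO charges, at B3LYP-D3(BJ)/def2-SVP. The new bond stands at a C5-N8 bond order of 0.15 at the transition state. C5-N8 has covered 7% of the way to its product bond order. And the chain bonds at that same point? The saddle point shows a C7-C4 bond order of 1.19, a C5-N9 bond order of 2.13 and a C4-N8 bond order of 1.63. Where does that place it between the two ends of the path? The saddle point is early.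

On to the charges at the two ends of the new bond. C5 has a charge of 0.05 e on C5 at the reactant end of the path and a charge of 0.10 e on C5 at the transition state. N8 has a charge of -0.33 e on N8 at the reactant end of the path and a charge of -0.33 e on N8 at the transition state.

Then the energy. For everything here, unless something else is named, an energy here is an electronic energy at ωB97X-D/def2-TZVP on geometries from B3LYP-D3(BJ)/def2-SVP in the gas phase and a barrier is counted from the minimum at the reactant end of the path. How high is the climb from the open chain? The calculation gives a 1.3 kcal/mol barrier at ωB97X-D/def2-TZVP//B3LYP-D3(BJ)/def2-SVP in the gas phase, in electronic energy, above the minimum at the reactant end of the path. And the closed ring? The step ends with a reaction energy of -61.0 kcal/mol at ωB97X-D/def2-TZVP//B3LYP-D3(BJ)/def2-SVP in the gas phase, in electronic energy, between the minima at the two ends of the path.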